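`C[Si:6](C)(C)[C:5](CC#N)=[O:2]`

C5 is the carbonyl carbon of the left-hand structure. It bears O2 through a double bond, Si6 of a trimethylsilyl group through a single bond, and a methylene group that carries the cyano group. O2 has no other neighbour on that side. The three methyl groups stay on Si6 on both sides as drawn. The reaction as drawn is `C[Si:6](C)(C)[C:5](CC#N)=[O:2]>>C[Si:6](C)(C)[O:2][C:5]CC#N`. As drawn, from left to right, this step is a 1,2-shift of silicon from carbon to oxygen in an acylsilane.

Si6-O2 forms and Si6-C5 breaks, while C5-O2 drops to a single bond. On the right-hand side O2 stands between Si6 and C5, and C5 has O2 and the methylene group as its two neighbours.

What should these changes cost, and how should they run? The forecaster reasoned that trading the carbonyl double bond for a carbene would be costly. It expected the right-hand structure to lie above the left-hand one, and it expected a late transition state. The forecaster pictured Si6 binding O2 in an expanded coordination while still attached to C5. The forecaster concluded that Si6-O2 would form ahead of the breaking of Si6-C5. It expected one concerted stage with no intermediate and no plateau. The forecaster judged the effects of the cyano group to be roughly offsetting. The forecaster reasoned that this shift would be accessible with heat but slow at room temperature, and that this should fix its estimate of the barrier.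

For the path itself, unless something else is named, an energy here is an electronic energy at B3LYP-D3(BJ)/def2-SVP in the gas phase, and a barrier is counted from the minimum at the reactant end of the path. Along it, the bond orders are of Wiberg's kind, in the IAO basis and the charges are IAO charges.

Where do Si6-O2 and Si6-C5 stand on the climb? 26% into the stretch of the path in which the bonds change, the electronic energy at B3LYP-D3(BJ)/def2-SVP in the gas phase stands at 38.8 kcal/mol above the minimum at the reactant end of the path; Si6-O2 is 2.01 Å long (bond order 0.26), Si6-C5 is 2.00 Å long (0.59).

Where does the transition state lie? The transition state comes at 39% of the stretch of the path in which the bonds change. The blind forecast that the transition state would be late does not hold: judged by how far the bond changes have come at the transition state, 50% on average (under 40% early, over 60% late), the transition state is central; the per cent of the stretch says where it lies on the way, which is another measure.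

How high is the climb to that transition state? The calculation gives a 33.0 kcal/mol barrier in electronic energy above the minimum at the reactant end of the path at ωB97M-V/def2-TZVP//B3LYP-D3(BJ)/def2-SVP in the gas phase. On the path itself it finds a 39.9 kcal/mol barrier in electronic energy above the minimum at the reactant end of the path at B3LYP-D3(BJ)/def2-SVP in the gas phase. The blind forecast of 31.0 kcal/mol for the barrier in electronic energy above the minimum at the reactant end of the path at B3LYP-D3(BJ)/def2-SVP in the gas phase lies 8.9 kcal/mol under the calculated value.

Do the two bonds at silicon change together or one after the other? Si6-O2 reaches half of its change at 35% of the stretch of the path in which the bonds change, and Si6-C5 reaches half of its change at 42% of that stretch. The blind forecast that Si6-O2 would change before Si6-C5 along the path has the numbers leaning in its favour: they put Si6-O2 ahead, though not by enough on every measure for a firm call.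

As for the shape of the path, the forecast that the path would run in one stage holds: along the path the bonds change in one stage.

What has become of the two bonds at silicon further on? Look again at Si6-C5 and Si6-O2: 74% into the stretch of the path in which the bonds change, the electronic energy at B3LYP-D3(BJ)/def2-SVP in the gas phase stands at 36.4 kcal/mol above the minimum at the reactant end of the path; Si6-O2 is 1.80 Å long (bond order 0.55), Si6-C5 is 2.32 Å long (0.16). The point at 74% of that stretch is not the path's end: its energy stands 5.5 kcal/mol above the minimum at the product end of the path. The step has a reaction energy in electronic energy between the minima at the two ends of the path at B3LYP-D3(BJ)/def2-SVP in the gas phase that comes to 30.9 kcal/mol.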